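Study notes, structures first. `C[CH:10]=[C:4]=O` and `C/[CH:7]=[N:3]\N` go into the first reaction; `C[CH-:9]/[NH+:8]=[N:2]/N` and `[H]/N=[CH:5]\N` go into the second reaction.

Take the first reaction piece by piece. Its ketene is methylketene. C10 carries a methyl group and a hydrogen and is double-bonded to C4, and C4 is double-bonded to an oxygen. Its partner is the hydrazone of acetaldehyde. C7 carries a methyl group and a hydrogen and is double-bonded to N3, and N3 carries an amino group. The end point is `C[CH:10]1[C:4](=O)[N:3](N)[CH:7]1C`. C7-C10 forms and N3-C4 forms, and these two new bonds close the ring. C10-C4 drops to a single bond, and C7-N3 drops to a single bond. The ring as drawn has four atoms, C10, C4, N3 and C7, and it is a lactam. C4 ends bonded to C10, N3 and the oxygen, with the carbon-oxygen double bond still in place. N3 ends bonded to C4, C7 and the amino nitrogen. The methyl groups stay on C10 and C7. What is there at the end that was not there at the start is the ring itself, with an amide nitrogen in it. At the saddle point of the first reaction the reacting atoms form a ring of four atoms.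

Now the second reaction. Its chain is drawn with formal charges. C9 carries a methyl group, a hydrogen and a formal negative charge. N8 carries a hydrogen and a formal positive charge and is double-bonded to N2, and N2 carries an amino group. The partner is formamidine, where C5 carries H5 and an amino group and is double-bonded to an imino nitrogen. The end point is `[H]/N=[C:5](\N)[N:2](N)[NH:8][CH2:9]C`. N2-C5 forms, C9-H5 forms and C5-H5 breaks, so H5 ends up on C9. N2-N8 drops to a single bond. In the drawn product the formal charges are gone. C9 is now the inner carbon of an ethyl group on N8, and N8 keeps its hydrogen. N2 ends bonded to C5, N8 and its amino nitrogen, and C5 keeps the imino group and the amino group. Nothing in this product is a ring: it is an open chain. At the saddle point of the second reaction the reacting atoms form a ring of five atoms.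

Now the two drawings next to each other. Each reaction has a nitrogen that carries an amino group, and each joins a nitrogen to a carbon that starts out with a double bond. The other new bond is a carbon-carbon bond in the first reaction and a carbon-hydrogen bond in the second reaction. The first reaction ends in a ring, the second reaction in an open chain. In methylketene and the hydrazone the hydrogens sit on the methyl groups, on C10 and C7, and on the amino nitrogen, and each stays on its atom through the drawing. In the second reaction the hydrogens sit on the methyl group, on C9 and N8, on the amino and imino nitrogens, and on C5, and H5 is the one that changes its partner. The starting structures of the first reaction are neutral throughout, and the chain of the second reaction carries its two formal charges on neighbouring atoms.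

Side by side, in the second reaction a hydrogen is among the atoms whose bonds form or break, in the first reaction none is; both start from two molecules and end as one; the two are paired because their electronic barriers lie within 5.0 kcal/mol, their heavy atoms within three, they share no molecule and are not of one class.

Each barrier is counted from the separated molecules; all stand at ωB97M-V/def2-TZVP on geometries from B3LYP-D3(BJ)/def2-SVP in the gas phase. A frequency calculation at B3LYP-D3(BJ)/def2-SVP gives the zero-point and thermal terms; the temperature is 298.15 K.

From electronic energy to free energy, the first reaction's barrier in kcal/mol reads 29.6 (electronic energy), 31.2 (zero-point energy added), 30.1 (enthalpy), 44.4 (free energy, harmonic, 1 atm), 42.6 (free energy, low modes after Grimme, 1 M). The barrier of the second reaction, kind by kind, in kcal/mol: 34.0 (electronic energy), 33.1 (with zero-point energy), 32.1 (enthalpy), 45.8 (free energy, harmonic, 1 atm), 44.0 (free energy, low modes after Grimme, 1 M).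

From 1 atm to 1 M both free-energy barriers fall by 1.9 kcal/mol at 298.15 K (RT ln 24.46): in each reaction two molecules become one saddle point. What is left of the last step once the standard state is set aside, +0.1 in the first reaction and +0.1 kcal/mol in the second, is the low modes' treatment after Grimme.

The second reaction's barrier is the higher in both: by 4.4 kcal/mol in electronic energy and by 1.4 kcal/mol in free energy (low modes after Grimme, 1 M), a gap narrower by 3.0 kcal/mol. Step by step, the first reaction's barrier less the second's changes by +2.5 with zero-point energy, by -0.1 on the way to enthalpy, by +0.6 on the way to free energy and by 0.0 kcal/mol in the last step; a plus raises the first reaction's barrier against the second's. Of the four steps zero-point energy moves the gap most; among pairs of this kind (a hydrogen at the changing bonds in one reaction alone; both from two molecules to one) chosen as this one is, computed alike, in which one step leads at all, it is that step in 57 of every 100. Zero-point energy shifts the second reaction's barrier by -0.9 and the first reaction's by +1.6 kcal/mol; the lower of the two steps is the second reaction's.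

C5-H5 sits in formamidine, on the carbon that also bears the imino group and the amino group. The drawings show ten bonds to hydrogen at the start of the first reaction and eleven at the start of the second. The first reaction has ten modes above 2,500 cm-1 in the two separate molecules and ten at the saddle point; the second has eleven and ten; in both the first count equals the number of bonds to hydrogen atoms; C5-H5, the one bond to hydrogen that breaks in the second reaction, stands beside one such mode that is missing at its saddle point; the first reaction has no bond to hydrogen that breaks and keeps every such mode. Of the two zero-point steps the modes above 2,500 cm-1 give -0.3 in the first reaction and -4.7 kcal/mol in the second, the lower in the second reaction; all other modes together give +1.9 in the first and +3.8 kcal/mol in the second. As in 67 of 100 pairs of this kind, the reaction with a hydrogen among the atoms whose bonds form or break has the lower zero-point step; this share is counted over all pairs of the kind, and asks only which zero-point step is the lower. The modes above 2,500 cm-1 are the stretches of the bonds to hydrogen; in the second reaction the hydrogen whose bond breaks has no such stretch at the saddle point, and that stretch's zero-point energy comes off the barrier; the modes above 2,500 cm-1 put 4.4 kcal/mol between the two zero-point steps, and all other modes together close 1.9 kcal/mol of that gap again.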